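Question: in the step `CC[C:6](=[CH2:8])[CH2:7][N+:4](C)(C)[O-:5]>>CC[C:6]([CH2:8][O:5][N:4](C)C)=[CH2:7]`, which bonds change, and between which labelled atoms?

The reactant `CC[C:6](=[CH2:8])[CH2:7][N+:4](C)(C)[O-:5]` is an amine oxide: N4 carries a formal positive charge and bears two methyl groups, C7 and O5, and O5 carries a formal negative charge. C7 is a methylene carbon joined to C6, and C6 bears an ethyl group and stands in a double bond to the terminal methylene carbon C8. The step drawn here, read from left to right, is a [2,3]-Meisenheimer rearrangement of an allylic amine oxide.

The new bond C8-O5 forms, and C7-N4 breaks. C8-C6 drops to a single bond, and C6-C7 rises to a double bond. In the product `[CH2:7]=[C:6](CC)[CH2:8][O:5][N:4](C)C`, O5 bears C8 and N4, both formal charges are gone, and C7 is now the terminal methylene carbon.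

The two barriers told here count from the reactant at its lowest located minimum; in this class one molecule passes through the saddle point; all at B3LYP-D3(BJ)/def2-SVP in the gas phase, the geometries and harmonic frequencies too. Zero-point energy is what a molecule's vibrations keep at absolute zero; a barrier takes in its change from starting point to saddle point. A barrier of 12.8 kcal/mol with zero-point energy stands beside this step's electronic barrier of 14.9 kcal/mol: the correction is -2.1 kcal/mol. Among 91 steps of this class the correction runs from -1.9 kcal/mol to -0.9 kcal/mol in four cases of five, with -1.5 kcal/mol as its median; the step told here lies under that range. With 1.5 kcal/mol taken off, the electronic barrier met the barrier with zero-point energy within 0.6 kcal/mol in at least four of five counted steps; the same serves for a further step of the class. On this step the rule predicts 13.4 kcal/mol, the calculation finds 12.8 kcal/mol, 0.6 kcal/mol away, inside the margin; the margin is the greater distance from the median to an end of the range, so a step past the end nearer the median may still fall inside it.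

How often such an estimate holds was counted on some computed cases of the class; for further cases it may hold less often.

This step's electronic barrier is better taken from ωB97M-V/def2-TZVP, which on the same geometries gives 25.3 kcal/mol.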